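Student: Which bonds have to be made and broken in `CC(C)(c1cccc(Cl)c1)[S@@H+:8][SiH2-:6]>>CC(C)(c1cccc(Cl)c1)[S:8][SiH3:6]`, and how far apart do the two reaction energies of this step lie?

Tutor: Si6-H8 has to be made, and S8-H8 has to be broken. As drawn, from left to right, this step is a shift of a hydrogen from sulfur to silicon in the Lewis adduct of a silylene with a single thiol molecule, the second half of the insertion into the S-H bond, computed in the gas phase. The left side holds one molecule, `CC(C)([SH+:8][SiH2-:6])c1cccc(Cl)c1`, and the right side holds one molecule, `CC(C)([S:8][SiH3:6])c1cccc(Cl)c1`. In the reactant, S8 bears H8 and a positive formal charge, and it has three bonds as drawn. Si6 bears two hydrogens of its own and a negative formal charge, and it also has three bonds as drawn. The two charges cancel, and the reactant as a whole is neutral. The carbon attached to S8 is quaternary: it bears two methyl groups and a benzene ring, and that ring has a chlorine atom meta to the point of attachment. In the product, Si6 has four bonds, three of them to hydrogen, with the former H8 as one of the three. S8 has two bonds and no hydrogen, and neither atom carries a formal charge. In this class one molecule becomes another; each reaction energy is the difference between the reactant and the product, each at its lowest located minimum: what the product side has, less what the reactant side has; a single level serves throughout, B3LYP-D3(BJ)/def2-SVP in the gas phase, for geometries and harmonic frequencies too. The correction of this step is +0.9 kcal/mol: its reaction energy is -42.9 kcal/mol in electronic energy and -42.0 kcal/mol with zero-point energy. Zero-point energy is what vibrations hold even at absolute zero, and the correction is its change from the reactant side to the product side; no molecule is gained or lost here, so the correction reflects stiffer or softer vibrations, not more or fewer of them. Taking every class together, over 17,607 computed steps in which one molecule becomes another, none larger than 26 non-hydrogen atoms, the corrections have 0.0 kcal/mol as their median, and four in five of them lie from -0.9 kcal/mol to +1.9 kcal/mol; so the rule by the count of molecules reads, for a step of no known class: its electronic reaction energy unchanged, with 1.9 kcal/mol as the margin. Taken by itself, this class has 141 counted steps with a median correction of +0.8 kcal/mol, and +0.7 kcal/mol to +1.0 kcal/mol holds four in five; this step's own correction lies inside that range. The reaction energy with zero-point energy of a further step of this class is estimated as its electronic reaction energy plus 0.8 kcal/mol, the margin being 0.2 kcal/mol (how far that range reaches from its median: at least four in five of the counted steps stay within that margin); both margins are on the correction between the two kinds of energy, neither on the level's own error. Worked on this step, the rule by the count of molecules keeps -42.9 kcal/mol; the calculation has -42.0 kcal/mol; the two lie 0.9 kcal/mol apart, inside the count's margin of 1.9 kcal/mol. The class's rule, worked likewise: -42.9 kcal/mol plus 0.8 kcal/mol gives -42.1 kcal/mol, and that lies 0.1 kcal/mol from the computed -42.0 kcal/mol, inside the class's margin of 0.2 kcal/mol; here the class's rule comes nearer.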